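The forecaster thought of the bridge across the carbon ring before anything else.

The drawn step is `O=[C:11]1[C@H:2]2[CH:3]=[C:1](c3ccccc3)[C@@H:8]([O:9]1)[C:5](Br)=[CH:10]2>>O=[C:11]=[O:9].Br[c:5]1[cH:8][c:1](-c2ccccc2)[cH:3][cH:2][cH:10]1`. As drawn, from left to right, this step is a retro-Diels-Alder loss of carbon dioxide from the bicyclic adduct of a 2-pyrone and an alkyne.

What do the structures themselves say? C2, C3, C1, C8, C5 and C10 make up a six-membered carbon ring, with a phenyl group on C1 and a bromine atom on C5. C11, a carbonyl carbon, and O9 bridge the ring from C2 to C8. C2-C11 and C8-O9 are the two bonds that break in this step. The bridge leaves as carbon dioxide, and the ring that remains is a benzene ring carrying the bromine atom and the phenyl group.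

How would the step look from the structures alone? The forecaster reasoned that trading the bridge for a benzene ring and carbon dioxide would release a great deal of energy. It expected an early saddle point from that driving force, with both breaking bonds stretched only modestly. The forecaster judged that a rigid bicyclic framework and ordinary single bonds would give a moderate barrier. The forecaster argued that the carbon-oxygen bond was weaker and more polarisable than the carbon-carbon bond. It reasoned, mistakenly, that C5 could take up partial positive charge as the oxygen left C8; C5 is the middle carbon of an allyl unit, and such charge would spread from C8 to C3 and C10 instead. In the forecaster's view, C8-O9 should therefore stretch further than C2-C11 at the saddle point.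

How high is the climb? What follows is electronic energy at M06-2X/def2-TZVP on geometries from B3LYP-D3(BJ)/def2-SVP in the gas phase wherever nothing else is named, with each barrier counted from the reactant at its lowest located minimum. The overall step comes to a reaction energy of -46.7 kcal/mol in electronic energy between the separate, relaxed molecules of the two sides at M06-2X/def2-TZVP//B3LYP-D3(BJ)/def2-SVP in the gas phase. The climb to the saddle point comes out as a barrier in electronic energy above the reactant at its lowest located minimum at M06-2X/def2-TZVP//B3LYP-D3(BJ)/def2-SVP in the gas phase that comes to 21.4 kcal/mol. The blind forecast of 24.0 kcal/mol for the barrier in electronic energy above the reactant at its lowest located minimum at M06-2X/def2-TZVP//B3LYP-D3(BJ)/def2-SVP in the gas phase was 2.6 kcal/mol too high.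

What kind of saddle point joins the two ends? The path has a single stage, and its saddle point has a single imaginary frequency of 609i cm-1. Within that motion, of the stretching of the two breaking bonds in the imaginary mode, C2-C11 makes up 48%.

How far has each breaking bond stretched? Take the carbon-carbon bond: the path carries it from C2-C11 at 1.55 Å at the reactant end of the path to C2-C11 at 1.76 Å at the transition state. The forecast of 2.02 Å for C2-C11 was 0.26 Å too long. The carbon-oxygen bond runs from C8-O9 at 1.46 Å at the reactant end of the path to C8-O9 at 1.92 Å at the transition state. The forecast of 2.25 Å for C8-O9 was 0.33 Å too long.

Where does the saddle point stand between the two ends? Charges are IAO charges and bond orders are Wiberg bond orders in the IAO basis, at B3LYP-D3(BJ)/def2-SVP. The breaking bonds stand at C2-C11 with a bond order of 0.63 at the transition state and C8-O9 with a bond order of 0.46. Within the ring, the two drawn double bonds appear as C3-C1 with a bond order of 1.63 and C10-C5 with a bond order of 1.67. The bridge shows O9-C11 with a bond order of 1.41. C2-C11 has covered 30% of the way to its product bond order, while C8-O9 has covered 49% of the way to its product bond order. At the transition state, C8-O9 is further along than C2-C11, with a synchronicity of 0.76 at the transition state. The two breaking bonds have made 40% of their change in bond order on average at the transition state. The blind forecast that the transition state would be early holds: this is an early transition state.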